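`C[C:4](C)=[C:7]=O.C[C:9]#[C:6]c1ccco1`

C4-C9 and C7-C6 are the two bonds to make in `C[C:4](C)=[C:7]=O.C[C:9]#[C:6]c1ccco1>>C[C:4]1(C)[C:7](=O)[C:6](c2ccco2)=[C:9]1C`. The step drawn here, read from left to right, is a [2+2] cycloaddition of a ketene with an alkyne to a cyclobutenone. Nothing has to break outright: every pair of atoms bonded on the left is still bonded on the right, and what gives way is bond order. C4-C7 drops to a single bond, and C6-C9 drops to a double bond.

Left partner, then. This is dimethylketene: C4, C7 and the oxygen stand in a row, joined by two double bonds. C4 carries two methyl groups. C7 carries nothing beyond C4 and the oxygen.

Right partner: an internal alkyne, with no hydrogen on either alkyne carbon. C9 carries one methyl group. C6 carries a furan ring, attached through the ring carbon next to the furan oxygen. The furan ring is drawn the same on both sides, and so are all the methyl groups.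

Note the pairing, since it is easy to mix up when rereading this. C4, the ketene carbon with the two methyl groups, bonds to C9, the alkyne carbon with the methyl group. C7, the ketene carbon with the oxygen, bonds to C6, the alkyne carbon with the furan ring. Two molecules go in, one comes out, and no atom leaves.

New in the product is a ring of four carbons, C4, C7, C6 and C9 in sequence around it. C4 is now a saturated ring carbon with four carbon neighbours, C7 is a ring ketone carbon, and the remaining double bond between C6 and C9 lies inside the ring.

Both barriers count from the separated molecules, at B3LYP-D3(BJ)/def2-SVP, with geometries and harmonic frequencies of that level, as ideal gases at 298.15 K and 1 atm each; in this class two molecules meet at the saddle point. Added here are the changes in zero-point energy and thermal enthalpy and the entropy term, which is minus the temperature times the change in entropy. 19.1 kcal/mol in electronic energy, 32.0 kcal/mol in free energy: a correction of +12.9 kcal/mol. Two molecules become one unit at the saddle point, so free motion turns into vibration: the entropy term alone comes to +13.2 kcal/mol. Four in five of 70 counted reactions of the class show a correction from +10.2 kcal/mol to +13.6 kcal/mol, median +11.9 kcal/mol; here it lies inside that range. What to try on a further reaction of the class: add 11.9 kcal/mol, allow a margin of 1.7 kcal/mol; at least four cases in five stayed inside that. 19.1 kcal/mol plus 11.9 kcal/mol makes 31.0 kcal/mol; computed: 32.0 kcal/mol; the gap, 1.0 kcal/mol, lies inside the margin.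

How often such an estimate holds was counted on some computed cases of the class; for further cases it may hold less often.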